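How high is the barrier of this step, and how far does the number differ from level to level?

Let us begin with the ring of atoms in which the bonds change, and the reaction as drawn shows us its members: `CC(=O)[CH:9]=[N+:2]=[N-:4].C[C:3](C)=[N:8]C(F)(F)F>>CC(=O)[C@@H:9]1[N:2]=[N:4][N:8](C(F)(F)F)[C:3]1(C)C`. At the saddle point the reacting atoms C9, N2, N4, N8 and C3 form a ring of five. On the left, N2 carries a formal plus charge and N4 a formal minus charge. C9 bears a hydrogen and the acetyl group, C3 bears two methyl groups, and N8 bears the trifluoromethyl group. Now read across the arrow. C9-C3 forms at one end of the chain and N4-N8 forms at the other, so two bonds form. C3-N8 drops to a single bond, and C9-N2 drops to a single bond as well.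

The step drawn here, read from left to right, is a 1,3-dipolar cycloaddition of a diazo compound to an imine.

The saddle point is s-trans: the oxygen of the carbonyl group on C9 lies on the side of its bond to C9 away from the double bond C9-N2. This saddle point and the minima on both sides were optimised at B3LYP-D3(BJ)/def2-SVP, and every other level here is a single point on those geometries. What barrier does each level give? What reaction energy? And what is the shift at each level against the level of the geometry?

What follows is electronic energy at B3LYP-D3(BJ)/def2-SVP in the gas phase wherever nothing else is named, with each barrier counted from the separated molecules. The calculation finds a 17.8 kcal/mol barrier in electronic energy above the separated molecules at B3LYP-D3(BJ)/def2-SVP in the gas phase. Two of the single points share one basis set, and the first of them yields a 25.9 kcal/mol barrier in electronic energy above the separated molecules at B3LYP/6-31G(d)//B3LYP-D3(BJ)/def2-SVP in the gas phase. Its partner yields a 16.7 kcal/mol barrier in electronic energy above the separated molecules at M06-2X/6-31G(d)//B3LYP-D3(BJ)/def2-SVP in the gas phase. The remaining two single points share one functional, and with the first basis set they give a 19.0 kcal/mol barrier in electronic energy above the separated molecules at ωB97X-D/def2-SVP//B3LYP-D3(BJ)/def2-SVP in the gas phase. The second basis set gives a 23.7 kcal/mol barrier in electronic energy above the separated molecules at ωB97X-D/def2-TZVP//B3LYP-D3(BJ)/def2-SVP in the gas phase.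

Now the reaction energies, taken in the same order. The level of the geometry has a reaction energy in electronic energy between the separate, relaxed molecules of the two sides at B3LYP-D3(BJ)/def2-SVP in the gas phase that comes to -13.9 kcal/mol. The next single point has a reaction energy in electronic energy between the separate, relaxed molecules of the two sides at B3LYP/6-31G(d)//B3LYP-D3(BJ)/def2-SVP in the gas phase that comes to -5.4 kcal/mol. Then comes a reaction energy in electronic energy between the separate, relaxed molecules of the two sides at M06-2X/6-31G(d)//B3LYP-D3(BJ)/def2-SVP in the gas phase that comes to -20.4 kcal/mol. The pair that shares one functional supplies a reaction energy in electronic energy between the separate, relaxed molecules of the two sides at ωB97X-D/def2-SVP//B3LYP-D3(BJ)/def2-SVP in the gas phase that comes to -21.6 kcal/mol, and then a reaction energy in electronic energy between the separate, relaxed molecules of the two sides at ωB97X-D/def2-TZVP//B3LYP-D3(BJ)/def2-SVP in the gas phase that comes to -13.0 kcal/mol.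

That leaves the shifts of the barrier, level by level. To begin, going from B3LYP-D3(BJ)/def2-SVP to B3LYP/6-31G(d)//B3LYP-D3(BJ)/def2-SVP, in electronic energy in the gas phase, raises the barrier, counted from the separated molecules, by 8.1 kcal/mol. Then, going from B3LYP-D3(BJ)/def2-SVP to M06-2X/6-31G(d)//B3LYP-D3(BJ)/def2-SVP, in electronic energy in the gas phase, lowers the barrier, counted from the separated molecules, by 1.1 kcal/mol. Next, going from B3LYP-D3(BJ)/def2-SVP to ωB97X-D/def2-SVP//B3LYP-D3(BJ)/def2-SVP, in electronic energy in the gas phase, raises the barrier, counted from the separated molecules, by 1.2 kcal/mol. Finally, going from B3LYP-D3(BJ)/def2-SVP to ωB97X-D/def2-TZVP//B3LYP-D3(BJ)/def2-SVP, in electronic energy in the gas phase, raises the barrier, counted from the separated molecules, by 5.9 kcal/mol.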